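Which bonds change in `C[CH:5]=[C:3]=O.C[C:9]1=[CH:2]C1>>C[C@H:5]1[C:3](=O)[C@H:2]2C[C@@:9]12C`, and where does the barrier of this step stand among the steps of its class? Two bonds have to be made, C5-C9 and C3-C2; C5-C3 drops to a single bond and C2-C9 drops to a single bond. As drawn, from left to right, this step is a [2+2] cycloaddition of a ketene with an alkene to a cyclobutanone.

The ketene `C[CH:5]=[C:3]=O` holds a chain of three atoms joined by two double bonds: C5, C3 and the oxygen. C5 bears one hydrogen and a methyl group, and C3 bears nothing beyond C5 and the oxygen. The alkene `C[C:9]1=[CH:2]C1` has its double bond, between C2 and C9, inside a three-membered ring, and a methylene carbon closes that ring by bonding to both of them. C9 bears a methyl group and C2 bears one hydrogen. The two methyl-bearing carbons, C5 and C9, are the pair that become bonded, and the carbonyl carbon C3 pairs with the hydrogen-bearing C2.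

The product `C[C@H:5]1[C:3](=O)[C@H:2]2C[C@:9]21C` holds a new four-membered ring of C5, C3, C2 and C9. That ring shares the C2-C9 bond with the three-membered ring, which stays in place with its methylene carbon, so the skeleton is two fused rings. C3 is now a ketone carbon between C5 and C2. C5 has its hydrogen and methyl group beside C3 and C9, C2 has its hydrogen beside C3, C9 and the methylene carbon, and C9 bears four carbons: its methyl group, the methylene carbon, C2 and C5. C5, C2 and C9 are drawn as stereocentres.

Electronic energies in the gas phase, barriers from the separated molecules; both levels on geometries from B3LYP-D3(BJ)/def2-SVP. From B3LYP/def2-SVP to B3LYP-D3(BJ)/def2-SVP this step's barrier goes from 16.0 kcal/mol to 10.6 kcal/mol: by -5.4 kcal/mol. Of its class 86 steps are computed alike: for them that move has a median of -6.1 kcal/mol, and eight of ten lie between -7.0 kcal/mol and -5.3 kcal/mol: this step lies inside that span. In eight of ten or more of these steps the class's median, added to the barrier at B3LYP/def2-SVP, gave the barrier at B3LYP-D3(BJ)/def2-SVP to within 0.9 kcal/mol: on a next step of the class computed alike allow for that much. Held against this step: the sum, 9.9 kcal/mol, lies 0.7 kcal/mol from the barrier at B3LYP-D3(BJ)/def2-SVP, 10.6 kcal/mol: inside the allowance.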